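How close do the two ends of an open-chain cation come at the top of the path that joins them, and what does the passage cost? The step in question is `CC(C)(C)/[CH:6]=[CH:2]/[CH+]/[CH:5]=[CH:9]/C>>CC(C)(C)[C@@H:6]1[C@@H:9](C)[CH+:5]C=[CH:2]1`. The step drawn here, read from left to right, is a 4 pi electrocyclic ring closure of a pentadienyl cation.

Reading along the chain on the left gives five carbons: C6, C2, an unlabelled central carbon with the formal positive charge, C5 and C9. A double bond joins C6 and C2, and another joins C5 and C9. A tert-butyl group stands on C6 and a methyl group on C9, and each of these two chain ends also bears one hydrogen. On the right, the two ends are bonded to each other and a five-membered ring has appeared. One new bond is needed: C9-C6 forms. C9-C5 drops to a single bond, and C2-C6 drops to a single bond. The product is drawn with its positive charge on C5 and a double bond between C2 and the formerly central carbon.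

What is open can be put as questions. How long is the new bond at the saddle point? How far have the drawn double bonds given way there? Does either chain end take up electrons as the two meet?

In what follows, by bond order is meant the Wiberg bond order in the IAO basis, by charge the IAO charge, at B3LYP-D3(BJ)/def2-SVP. The saddle point has C9-C6 at 2.06 Å at the transition state, to be read against C9-C6 at 1.54 Å at the product end of the path. In the same structure the calculation finds a C9-C6 bond order of 0.46 at the transition state, and C9-C6 has made 43% of its change in bond order. The drawn double bonds at that point carry a C9-C5 bond order of 1.34 and a C2-C6 bond order of 1.31.

Next comes the charge on the two ends. The methyl-bearing end has a charge of 0.03 e on C9 at the reactant end of the path, set against a charge of -0.04 e on C9 at the transition state. The end with the tert-butyl group has a charge of 0.05 e on C6 at the reactant end of the path, set against a charge of -0.03 e on C6 at the transition state.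

Where between reactant and product does this structure lie? The saddle point is central, and along the path the bonds change in one stage.

The cost of the passage remains. As to the energies, what follows is electronic energy at ωB97M-V/def2-TZVP on geometries from B3LYP-D3(BJ)/def2-SVP in the gas phase wherever nothing else is named, with each barrier counted from the reactant at its lowest located minimum. The calculation gives a barrier of 13.7 kcal/mol in electronic energy above the reactant at its lowest located minimum at ωB97M-V/def2-TZVP//B3LYP-D3(BJ)/def2-SVP in the gas phase for the passage. For the end of the step, the computed value is a -3.3 kcal/mol reaction energy in electronic energy between the separate, relaxed molecules of the two sides at ωB97M-V/def2-TZVP//B3LYP-D3(BJ)/def2-SVP in the gas phase.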